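Which bonds have to be made, and which broken, in `O=[C:6]=[CH:1]Br.CC(C)(C)OC[CH:3]=[O:7]>>CC(C)(C)OC[C@@H:3]1[C@H:1](Br)[C:6](=O)[O:7]1`? As drawn, from left to right, this step is a [2+2] cycloaddition of a ketene with a carbonyl compound to a beta-lactone. You start on the left with two molecules. One is bromoketene: C6 carries a doubly bound oxygen and is doubly bound to C1, and C1 carries a hydrogen and the bromine. The other is an aldehyde: C3 is doubly bound to O7, and it carries a hydrogen and a methylene group, whose oxygen bears a tert-butyl group. What is new on the right? C1-C3 forms, joining the two carbons, and C6-O7 forms, joining the central carbon of the ketene to the aldehyde oxygen. And what is gone? One bond out of each double bond: C1-C6 drops to a single bond, and C3-O7 drops to a single bond. What do you have on the product side, then? You have one molecule with a four-membered ring, a cyclic ester. Its ring atoms are C1, C3, O7 and C6. C6 keeps its outer oxygen as a carbonyl group, C1 bears the bromine and a hydrogen, and C3 bears a hydrogen and the tert-butoxymethyl group. Both C1 and C3 are stereocentres, each drawn with a defined configuration. One set of geometries, optimised at B3LYP-D3(BJ)/def2-SVP, serves both levels; all energies are electronic energies in the gas phase; reaction energies are differences between the separate, relaxed molecules of the two sides. At M06-2X/def2-TZVP this step's reaction energy is -36.9 kcal/mol; at ωB97M-V/def2-TZVP it is -38.3 kcal/mol: the reaction energy shifts by -1.4 kcal/mol. For this class (383 counted steps), the shift has a median of -1.7 kcal/mol, eight of ten from -2.2 kcal/mol to -1.2 kcal/mol; among those counted, this step lies inside that span. For a further step of this class, take 1.7 kcal/mol off its reaction energy at M06-2X/def2-TZVP to estimate the one at ωB97M-V/def2-TZVP; the margin is 0.5 kcal/mol, as far as that span reaches from the median; what the margin covers is the shift's spread among the counted steps, not the error of either level. This step by the rule: -36.9 kcal/mol less 1.7 kcal/mol comes to -38.6 kcal/mol, against -38.3 kcal/mol at ωB97M-V/def2-TZVP, a gap of 0.3 kcal/mol, inside the margin.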